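`C[O:8][C:3][O:5]C.O=C1OCC[C:1]1=[CH2:6]`

Which bonds have to be made and which broken: C3-C6, C3-C1, anything else? Read them off the drawing: `C[O:8][C:3][O:5]C.O=C1OCC[C:1]1=[CH2:6]>>C[O:8][C@:3]1([O:5]C)[CH2:6][C@:1]12CCOC2=O`. The step drawn here, read from left to right, is an addition of a singlet carbene to an alkene (cyclopropanation). What are you looking at on the left? The carbene is dimethoxycarbene: C3 carries two methoxy groups, one through O8 and one through O5, and no hydrogen. You can count two bonded neighbours around C3 here. Its partner is a lactone with a five-membered ring. Where on that partner do you look? At the exocyclic double bond C6-C1, with C6 a terminal methylene carbon and C1 a ring atom. On the right you have one molecule, a spiro compound with a three-membered ring and a five-membered ring. C3-C6 forms and C3-C1 forms, two new bonds to the one carbene carbon. C6-C1 drops to a single bond. Does any bond break outright? None does, as drawn. What do the three carbons of the new ring carry? C3 now has four bonded neighbours, the two oxygens O8 and O5 among them. C6 bears two hydrogens. C1, the atom shared by the two rings, bears the lactone's carbonyl carbon and a ring methylene carbon. Each reaction energy is taken between the separate, relaxed molecules of the two sides; all energies are electronic energies in the gas phase; one set of geometries, optimised at B3LYP-D3(BJ)/def2-SVP, serves both levels. From B3LYP/def2-SVP to B3LYP-D3(BJ)/def2-SVP this step's reaction energy goes from -35.9 kcal/mol to -43.1 kcal/mol, a shift of -7.2 kcal/mol. Within the class, over 134 counted steps, shifts run from -7.1 kcal/mol to -3.4 kcal/mol in eight cases of ten, with a median of -4.2 kcal/mol; among those counted, this step lies under that span. For a further step of this class, the reaction energy at B3LYP-D3(BJ)/def2-SVP is estimated as the one at B3LYP/def2-SVP less 4.2 kcal/mol, give or take 2.9 kcal/mol (how far that span reaches from its median); such a margin covers the move from one level to the other and says nothing of the error left at the second. On this step: -35.9 kcal/mol less 4.2 kcal/mol gives -40.1 kcal/mol; the calculation at B3LYP-D3(BJ)/def2-SVP has -43.1 kcal/mol; the two values lie 3.0 kcal/mol apart, outside the margin.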